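`C=C[C:5]#[N+:1][O-:8].C1C[C:9](=[O:7])C1>>C=C[C:5]1=[N:1][O:8][C:9]2(CCC2)[O:7]1`

`[CH:5]#[N+:1][O-:8].C1C[C:9](=[O:7])C1>>C1C[C:9]2(C1)[O:8][N:1]=[CH:5][O:7]2`

One class holds both reactions shown: taken from left to right as drawn, either one is a 1,3-dipolar cycloaddition of a nitrile oxide to a carbonyl group.

Single change between the two: the group on C5 is a vinyl group in the vinyl member and a hydrogen atom in the hydrogen member. Left-hand side, both members: two separate molecules. One is the nitrile oxide, a chain C5, N1, O8 with C5 triple-bonded to N1, a positive formal charge on N1 and a negative one on O8. The other is the four-membered ring ketone, with O7 double-bonded to the ring carbon C9. Right-hand side, both members: one molecule, formal charges gone, with a new five-membered ring running C5, N1, O8, C9, O7 and back to C5. C9 is now a spiro centre, shared by that ring and the four-membered carbon ring. New bonds, two of them: C5-O7 forms and O8-C9 forms. Nothing drawn is lost outright, but C5-N1 drops to a double bond and O7-C9 drops to a single bond. Note for later: the changed group stands directly on C5, one of the atoms whose bonds change. On the left that carbon is the end of the nitrile oxide chain; on the right it is the ring carbon between N1 and O7.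

The same structures, those optimised in the gas phase, are used in both media; both reaction energies are defined alike: the difference between the separate, relaxed molecules of the two sides, with the left-hand side subtracted; lower means further towards the negative; at 1.0 kcal/mol or less apart, two reaction energies are too close to call; the level B3LYP-D3(BJ)/def2-SVP and electronic energy are common to the four reaction energies.

In the gas phase, -32.6 kcal/mol is computed as the reaction energy of the vinyl member, -30.9 kcal/mol as that of the hydrogen member: the vinyl member is lower in reaction energy by 1.7 kcal/mol.

The vinyl member's reaction energy in a conductor-like polarizable continuum model of acetonitrile amounts to -29.6 kcal/mol, the hydrogen member's to -28.0 kcal/mol, so that the vinyl member lies 1.6 kcal/mol lower.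

The difference, the hydrogen member's reaction energy less the vinyl member's, is what a formal exchange would cost or give: the hydrogen member's reaction forwards together with the vinyl member's backwards.

Between the gas phase and the conductor-like model of acetonitrile the shifts in reaction energy are +3.0 kcal/mol for the vinyl member, +2.9 kcal/mol for the hydrogen member; that takes the difference from +1.7 kcal/mol to +1.6 kcal/mol: a change of 0.1 kcal/mol.

For 42 pairs from 42 reactions of the class, 0.4 kcal/mol is the median size of a difference's change, 2.7 kcal/mol that of a reaction energy's shift; in eight pairs out of ten the change is 0.7 kcal/mol or less; a lower member is named in the gas phase in 40 pairs; in the conductor-like model of acetonitrile that member stays lower in 37, gives way in none, and the call is too close in 3; that count includes this pair.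

Looking ahead to the next pair of this class, take the difference in the conductor-like model of acetonitrile to be its value in the gas phase: within 0.7 kcal/mol of that value eight times out of ten; in 37 of the 40 ranked pairs the lower member stays the same; for a single reaction energy the median shift is 2.7 kcal/mol, two times the difference's 0.4 kcal/mol or more; what is measured is the change of medium, not the error of the continuum model.

Carried over unchanged, this pair's difference would be off by 0.1 kcal/mol, within the 0.7 kcal/mol allowed; the ranking is the same both times: the vinyl member lies lower in the gas phase and in the conductor-like model of acetonitrile.

How often such an estimate holds was counted on some computed cases of the class; for further cases it may hold less often.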